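Question: how does the four-membered ring of `CC1CNC1N` come apart into `C/C=C/N` and `C=N`, how high is the barrier, and what does the transition state look like?

The forecaster could see the drawn structures, the list of bonds that change, and the method and medium to be used. No energy, no distance and no bond order of the calculation was available to it. The structures themselves say this much. With its labels the reaction reads `C[CH:6]1[CH2:3][NH:2][CH:5]1N>>C/[CH:6]=[CH:5]/N.[NH:2]=[CH2:3]`. The ring consists of C6, C3, N2 and C5. C6 bears a methyl group, and C5 bears an amino group outside the ring besides its bond to the ring nitrogen N2. C6-C3 breaks and C5-N2 breaks. C5-C6 rises to a double bond in the first product, and C3-N2 rises to a double bond in the second product.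

The forecaster reasoned that the two ring bonds would stretch unevenly in a single passage over the saddle point. It reasoned that stretching C5-N2 would place positive charge on C5, and that the lone pair of the outer amino group should stabilise this charge. N2 was expected to carry off the electron pair and to pass it into the growing double bond to C3. The forecaster concluded that C5-N2 should be long at the saddle point, while C6-C3 should be stretched by a smaller amount. The methyl group on C6 was expected to give only secondary help to C6-C3. For the energy, the forecaster argued that opening the small ring and the help of the amino group should reduce the cost, and that the loss of two single bonds would still keep the barrier high. Regarding the position of the saddle point, the forecaster judged that one bond largely broken and one bond partly broken should place it midway, and it guessed central.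

Now the calculation, beginning with geometry. In the optimised ring the starting values are a C6-C3 distance of 1.55 Å at the reactant end of the path and a C5-N2 distance of 1.48 Å. The reacting atoms form a ring of four atoms at the saddle point, which has a single imaginary frequency of 1438i cm-1. There the carbon-carbon bond of the ring shows a C6-C3 distance of 1.86 Å at the transition state. The forecast of 1.90 Å for C6-C3 came out 0.04 Å too long, which counts as a hit. The bond between C5 and the ring nitrogen shows a C5-N2 distance of 2.34 Å. On this second distance, the forecast of 2.30 Å for C5-N2 came out 0.04 Å too short, which counts as a hit.

The next question is what the climb to this geometry costs. A convention comes before the number: what follows is electronic energy at M06-2X/def2-TZVP on geometries from B3LYP-D3(BJ)/def2-SVP in the gas phase wherever nothing else is named, with each barrier counted from the minimum at the reactant end of the path. The search for the saddle point yields a 68.6 kcal/mol barrier in electronic energy above the minimum at the reactant end of the path at M06-2X/def2-TZVP//B3LYP-D3(BJ)/def2-SVP in the gas phase. The blind forecast of 43.0 kcal/mol for the barrier in electronic energy above the minimum at the reactant end of the path at M06-2X/def2-TZVP//B3LYP-D3(BJ)/def2-SVP in the gas phase came out 25.6 kcal/mol too low. The fragments at the other end lie at a reaction energy of 13.7 kcal/mol in electronic energy between the minima at the two ends of the path at M06-2X/def2-TZVP//B3LYP-D3(BJ)/def2-SVP in the gas phase.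

What remains is how far the bonds have come at the top of the path. A definition is needed here: by bond order is meant the Wiberg bond order in the IAO basis, by charge the IAO charge, at B3LYP-D3(BJ)/def2-SVP. The two breaking bonds are found with a bond order of 0.55 for C6-C3 at the transition state and a bond order of 0.17 for C5-N2. The other two bonds of the ring have a bond order of 1.12 for C5-C6 and a bond order of 1.32 for C3-N2. Expressed as progress, C6-C3 stands at 44% of its change in bond order, and C5-N2 stands at 82% of its change in bond order. On average the two breaking bonds stand at 63% of their change in bond order. As to where the saddle point lies along the path, the blind forecast that the transition state would be central does not hold: the transition state is late.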